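`O=[c:5]1[o:8][c:6](-c2ccc(Cc3ccccc3)cc2)[n:1][s:7]1`

What happens to C6-O8, S7-C5, C6-N1 and C5-O8 in `O=[c:5]1[o:8][c:6](-c2ccc(Cc3ccccc3)cc2)[n:1][s:7]1>>O=[C:5]=[O:8].c1ccc(Cc2ccc([C:6]#[N+:1][S-:7])cc2)cc1`, and what barrier does this step carry?

As drawn, from left to right, this step is a loss of carbon dioxide from a 1,3,4-oxathiazol-2-one to a nitrile sulfide.

Two bonds have to break: C6-O8 and S7-C5. Two others gain order: C6-N1 and C5-O8. The reactant, `O=[c:5]1[o:8][c:6](-c2ccc(Cc3ccccc3)cc2)[n:1][s:7]1`, is a neutral five-membered ring whose atoms run C5, O8, C6, N1, S7, with S7 bonded back to C5. C5 is the carbonyl carbon of the ring: it bears an exocyclic oxygen that carries no label, and its two ring neighbours are O8 and S7. C6 stands between O8 and N1, is drawn with a double bond to N1, and bears the aryl substituent. N1 and S7 each have two ring neighbours and carry no substituent. The substituent on C6 is a phenyl ring joined at its para position to a methylene group, and that methylene group carries a second, unsubstituted phenyl ring. This benzylphenyl group has no bond on the list of changes and passes whole into the product.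

C6-O8 breaks and S7-C5 breaks, and the ring opens into two molecules. C5-O8 rises to a double bond, and C5, now parted from S7, is the carbon of carbon dioxide, `O=C=O`, with the unlabelled oxygen as its other double-bonded partner. C6-N1 rises to a triple bond in `[S-:7][N+:1]#[C:6]c1ccc(Cc2ccccc2)cc1`. There S7 remains attached to N1 as the terminal atom of the chain and bears a formal negative charge, N1 bears a formal positive charge, and C6 bears the aryl group.

Geometries from B3LYP-D3(BJ)/def2-SVP; on them electronic energies in the gas phase, barriers from the reactant at its lowest located minimum. At B3LYP-D3(BJ)/def2-SVP this step's barrier is 33.5 kcal/mol, at ωB97M-V/def2-TZVP 41.0 kcal/mol: a move by +7.5 kcal/mol. The 97 steps of its class computed alike show +7.5 kcal/mol in the median for that change, eight of ten between +6.5 kcal/mol and +8.0 kcal/mol: this step lies inside that span. In eight of ten or more of these steps the class's median, added to the barrier at B3LYP-D3(BJ)/def2-SVP, gave the barrier at ωB97M-V/def2-TZVP to within 1.0 kcal/mol: on a next step of the class computed alike allow for that much. Tried on this step: 41.0 kcal/mol expected, 41.0 kcal/mol found at ωB97M-V/def2-TZVP: off by 0.0 kcal/mol, inside the allowance.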